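I start where the forecaster started, with the drawing alone: `[NH:7]=[CH2:3].CC(C)[CH:2]([OH:4])[CH2:5]C>>C[CH2:5][CH2:3][NH2:7].CC(C)[CH:2]=[O:4]`. What do I see on the left? C2 carries the hydroxyl oxygen O4 with its H4, an isopropyl group and an ethyl group joined through C5. Beside it stands a small imine, with C3 double-bonded to N7. What do I see on the right? C5 now sits on C3, the former H4 sits on N7, and C2 and O4 have become an aldehyde carbonyl. Partner A is `C[CH2:5][CH:2]([OH:4])C(C)C`, which bears H4, C2, O4 and C5, and partner B is `[CH2:3]=[NH:7]`, which bears C3 and N7.

I write the bond list down. C3-C5 forms and N7-H4 forms. C2-C5 breaks and O4-H4 breaks. C3-N7 drops to a single bond and C2-O4 rises to a double bond. The reacting atoms H4, O4, C2, C5, C3 and N7 form a ring of six atoms.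

Now the forecaster's reasoning, step by step. The forecaster pictured a concerted group transfer around this ring. The forecaster judged that nothing in the structures activated the breaking bond. To the forecaster, C5 was a plain primary carbon of an ethyl group. The moving fragment should get no allylic, benzylic or heteroatom stabilisation. The isopropyl group on C2 should ease the cleavage only slightly. The forecaster concluded that this unactivated carbon-carbon cleavage would govern the barrier. The forecaster expected C2-C5 to be stretched at the saddle point since sigma cleavage should need substantial separation of the two carbons. The forecaster pictured H4 between O4 and N7 with O4-H4 lengthened. The forecaster judged the heavy-atom bond quite advanced and the hydrogen transfer roughly midway. The forecaster concluded that the transition state would be central.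

Now I turn to the calculation and commit to one quantity at a time. How high is the barrier? Energies are given in electronic energy at M06-2X/def2-TZVP//B3LYP-D3(BJ)/def2-SVP in the gas phase, unless something else is named, and a barrier is counted from the complex of the two partners. In the calculation, with the saddle point and the minima on both sides kept as optimised at B3LYP-D3(BJ)/def2-SVP, the barrier in electronic energy above the complex of the two partners in the gas phase comes to 63.2 kcal/mol at B3LYP-D3(BJ)/def2-SVP, 71.4 kcal/mol at ωB97M-V/def2-TZVP and 70.4 kcal/mol at M06-2X/def2-TZVP. The blind forecast of 49.0 kcal/mol for the barrier in electronic energy above the complex of the two partners at M06-2X/def2-TZVP//B3LYP-D3(BJ)/def2-SVP in the gas phase came out 21.4 kcal/mol too low. Where do the two ends of the path stand against each other? Next comes a -3.9 kcal/mol reaction energy in electronic energy between the minima at the two ends of the path at M06-2X/def2-TZVP//B3LYP-D3(BJ)/def2-SVP in the gas phase.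

Now the breaking carbon-carbon bond. The path opens with C2-C5 measuring 1.54 Å at the reactant end of the path and then has C2-C5 measuring 2.17 Å at the transition state. The forecast of 2.20 Å for C2-C5 came out 0.03 Å too long, which counts as a hit.

On to the bond that holds H4 on oxygen. Here the structures give O4-H4 measuring 0.98 Å at the reactant end of the path and then O4-H4 measuring 1.40 Å at the transition state. The forecast of 1.25 Å for O4-H4 came out 0.15 Å too short.

I still owe the two new bonds. The optimised structure has C3-C5 measuring 2.37 Å and N7-H4 measuring 1.12 Å. The amine then shows C3-C5 measuring 1.54 Å at the product end of the path and N7-H4 measuring 1.02 Å.

Distances are one measure. Bond orders are another. The charges are IAO charges and the bond orders are of Wiberg's kind, in the IAO basis, at B3LYP-D3(BJ)/def2-SVP. The bond order of C3-C5 at the transition state, 0.31, is smaller than that of N7-H4, 0.63. The bond order of C2-C5 at the transition state, 0.48, is larger than that of O4-H4, 0.26. I add the carbon-oxygen and carbon-nitrogen links, with a bond order of 1.43 for C2-O4 at the transition state and a bond order of 1.56 for C3-N7.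

What moves in the mode across the saddle? The structure has a single imaginary frequency of 713i cm-1. The path has a single stage. O4-H4 makes up 57% of the stretching of the four forming and breaking bonds in the imaginary mode, and N7-H4 makes up 22% of the stretching of the four forming and breaking bonds in the imaginary mode. And the heavy atoms? C2-C5 makes up 12% of the stretching of the four forming and breaking bonds in the imaginary mode, and C3-C5 makes up 9% of the stretching of the four forming and breaking bonds in the imaginary mode.

Which way does charge run between the partners? Partner B has given up 0.13 e of charge at the transition state, and partner A has taken up 0.13 e of charge at the transition state. On the frontier orbitals, the gap from the HOMO of partner B to the LUMO of partner A at B3LYP-D3(BJ)/def2-SVP, 8.5 eV, is larger than the gap from the HOMO of partner A to the LUMO of partner B at B3LYP-D3(BJ)/def2-SVP, 6.9 eV.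

One question remains. How far has each bond come? C3-C5 has covered 31% of the way to its product bond order at the transition state, and N7-H4 has covered 65% of the way to its product bond order. For the two breaking bonds, C2-C5 has covered 52% of the way to its product bond order, and O4-H4 has covered 68% of the way to its product bond order. The hydrogen transfer has thus come further than the forecaster guessed, and by this measure it leads the heavy-atom bond instead of trailing it. On average the four forming and breaking bonds stand at 54% of their change in bond order. On the overall look of the saddle point, the blind forecast that the transition state would be central holds: the saddle point is central.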